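Start with the drawings. The two dipoles, `N#C[C:7]#[N+:8][O-:1]` and `[O-:1][N+:8]#[C:7]Br`, share the same carbon-nitrogen-oxygen chain and differ in one group: a cyano group on C7 in the cyano member, a bromine atom on C7 in the bromo member. Both meet the same partner, `CO[C:9]1=[CH:6]CCCC1=O`, a six-membered ring. That ring carries a ketone, and next to the ketone sits C9, which bears a methoxy group and is double-bonded to C6, a carbon with one hydrogen. The labelled reaction of the cyano member is `N#C[C:7]#[N+:8][O-:1].CO[C:9]1=[CH:6]CCCC1=O>>CO[C@:9]12C(=O)CCC[C@H:6]1[C:7](C#N)=[N:8][O:1]2`. C7-C6 forms and O1-C9 forms, so a new five-membered ring closes onto the six-membered one. The change sits right on a reacting atom: C7 gains a bond and keeps its group.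

From the structures one would expect C6 of the methoxy alkene to attack C7 as the nucleophilic end. The forecaster reasoned that the better acceptor of the two dipoles should react with the lower barrier. It reasoned that the cyano group should strongly lower the empty orbital of the dipole and draw density away from C7. The forecaster expected bromine to lower that orbital much less, since its lone pairs would give some density back. The forecaster concluded that the cyano member should have the lower barrier, and it guessed a definite size for the gap.

The level is ωB97M-V/def2-TZVP//B3LYP-D3(BJ)/def2-SVP in the gas phase and the energies are given in electronic energy, unless something else is named; a barrier is counted from the separated molecules. The blind forecast that the cyano member would have the lower barrier does not hold: the barrier in electronic energy above the separated molecules at ωB97M-V/def2-TZVP//B3LYP-D3(BJ)/def2-SVP in the gas phase for the cyano member, 9.8 kcal/mol, is higher than that for the bromo member, 7.5 kcal/mol. On the size of the gap, the blind forecast of 3.0 kcal/mol for the gap by which the cyano member would lie below the other, both barriers taken in electronic energy above the separated molecules at ωB97M-V/def2-TZVP//B3LYP-D3(BJ)/def2-SVP in the gas phase, came out 5.3 kcal/mol too large. In the calculation, the barrier in electronic energy above the separated molecules at ωB97M-V/def2-TZVP//B3LYP-D3(BJ)/def2-SVP in the gas phase of the bromo member lies 2.3 kcal/mol below that of the cyano member.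

Now the transition states. The varied group stands on C7. The next bond to ask about is C7-C6. C7-C6 at the transition state of the cyano member, 2.26 Å, is shorter than that bond at the transition state of the bromo member, 2.30 Å. O1-C9 is the other new bond, and O1 sits two bonds along the dipole from C7. The optimised structures show lengths of 2.26 Å for C7-C6 and 2.67 Å for O1-C9 at the transition state of the cyano member, beside lengths of 2.30 Å for C7-C6 and 2.69 Å for O1-C9 at the transition state of the bromo member. By bond order is meant the Wiberg bond order in the IAO basis, at B3LYP-D3(BJ)/def2-SVP. The two members are about the same in the O1-C9 distance, the share of its change in bond order that C7-C6 has made and the share of its change in bond order that O1-C9 has made, all at the transition state. On the position along the path, the transition state is early in both members.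

The products are `CO[C@@]12ON=C(C#N)[C@@H]1CCCC2=O` and `CO[C@]12ON=C(Br)[C@H]1CCCC2=O`. At that end of the step, the reaction energy in electronic energy between the separate, relaxed molecules of the two sides at ωB97M-V/def2-TZVP//B3LYP-D3(BJ)/def2-SVP in the gas phase for the bromo member, -58.5 kcal/mol, is lower than that for the cyano member, -52.5 kcal/mol. For comparison, the barrier in electronic energy above the separated molecules at B3LYP-D3(BJ)/def2-SVP in the gas phase for the cyano member, 4.1 kcal/mol, is higher than that for the bromo member, 0.4 kcal/mol.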